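A: Take the step as drawn: `CC(=O)N[c:4]1[cH:11]cc[c:5]([O:10][CH2:6][CH:8]=[CH2:7])[cH:1]1>>CC(=O)N[C:4]1=[CH:11]C=C[C:5](=[O:10])[C@H:1]1[CH2:7][CH:8]=[CH2:6]`. C5 carries O10, and O10 carries the allyl chain, which runs through C6 and C8 to the methylene end C7. C1 is the ring carbon beside C5 and bears one hydrogen. Its other ring neighbour, C4, carries the acetylamino group, and C11, on the far side of C4, is a ring carbon with one hydrogen.

B: Which bonds have to change?

A: C1-C7 forms and O10-C6 breaks. C5-O10 rises to a double bond, and so does C6-C8, while C8-C7 drops to a single bond. In the ring, C1-C5 and C4-C1 drop to single bonds and C11-C4 rises to a double bond.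

B: What class of step is that?

A: As drawn, from left to right, this step is a Claisen-type [3,3]-sigmatropic rearrangement of an allyl vinyl or allyl aryl ether, sulfide or amine.

B: And the shape at the saddle point?

A: Six of the eight labelled atoms form a ring there, a chair.

B: Then how high is the barrier, and what does each level give for it?

A: The saddle point and the minima on both sides were optimised at B3LYP-D3(BJ)/def2-SVP, and every other level is a single point on those geometries. What follows is electronic energy at B3LYP-D3(BJ)/def2-SVP in the gas phase, with each barrier counted from the minimum at the reactant end of the path, wherever nothing else is named. The calculation gives a 31.9 kcal/mol barrier at B3LYP-D3(BJ)/def2-SVP in the gas phase, in electronic energy, above the minimum at the reactant end of the path. Beside it stands a reaction energy of 9.0 kcal/mol at B3LYP-D3(BJ)/def2-SVP in the gas phase, in electronic energy, between the minima at the two ends of the path.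

B: Now change the basis set and take B3LYP-D3(BJ)/6-31G(d).

A: That single point yields a 30.0 kcal/mol barrier at B3LYP-D3(BJ)/6-31G(d)//B3LYP-D3(BJ)/def2-SVP in the gas phase, in electronic energy, above the minimum at the reactant end of the path, with a reaction energy of 8.1 kcal/mol at B3LYP-D3(BJ)/6-31G(d)//B3LYP-D3(BJ)/def2-SVP in the gas phase, in electronic energy, between the minima at the two ends of the path. Going from B3LYP-D3(BJ)/def2-SVP to B3LYP-D3(BJ)/6-31G(d)//B3LYP-D3(BJ)/def2-SVP, in electronic energy in the gas phase, lowers the barrier, counted from the minimum at the reactant end of the path, by 1.9 kcal/mol.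

B: What about PBE0-D3(BJ)/def2-SVP?

A: Here we have a 35.0 kcal/mol barrier at PBE0-D3(BJ)/def2-SVP//B3LYP-D3(BJ)/def2-SVP in the gas phase, in electronic energy, above the minimum at the reactant end of the path, with a reaction energy of 9.0 kcal/mol at PBE0-D3(BJ)/def2-SVP//B3LYP-D3(BJ)/def2-SVP in the gas phase, in electronic energy, between the minima at the two ends of the path. Going from B3LYP-D3(BJ)/def2-SVP to PBE0-D3(BJ)/def2-SVP//B3LYP-D3(BJ)/def2-SVP, in electronic energy in the gas phase, raises the barrier, counted from the minimum at the reactant end of the path, by 3.1 kcal/mol.

B: And M06-2X/6-31G(d)?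

A: This single point returns a 39.0 kcal/mol barrier at M06-2X/6-31G(d)//B3LYP-D3(BJ)/def2-SVP in the gas phase, in electronic energy, above the minimum at the reactant end of the path, with a reaction energy of 10.6 kcal/mol at M06-2X/6-31G(d)//B3LYP-D3(BJ)/def2-SVP in the gas phase, in electronic energy, between the minima at the two ends of the path. Going from B3LYP-D3(BJ)/def2-SVP to M06-2X/6-31G(d)//B3LYP-D3(BJ)/def2-SVP, in electronic energy in the gas phase, raises the barrier, counted from the minimum at the reactant end of the path, by 7.1 kcal/mol.

B: That leaves two basis sets, ωB97X-D/6-311+G(d,p) and ωB97X-D/def2-TZVP.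

A: The first of them yields a 36.6 kcal/mol barrier at ωB97X-D/6-311+G(d,p)//B3LYP-D3(BJ)/def2-SVP in the gas phase, in electronic energy, above the minimum at the reactant end of the path, with a reaction energy of 6.6 kcal/mol at ωB97X-D/6-311+G(d,p)//B3LYP-D3(BJ)/def2-SVP in the gas phase, in electronic energy, between the minima at the two ends of the path. Going from B3LYP-D3(BJ)/def2-SVP to ωB97X-D/6-311+G(d,p)//B3LYP-D3(BJ)/def2-SVP, in electronic energy in the gas phase, raises the barrier, counted from the minimum at the reactant end of the path, by 4.7 kcal/mol. The second returns a 38.3 kcal/mol barrier at ωB97X-D/def2-TZVP//B3LYP-D3(BJ)/def2-SVP in the gas phase, in electronic energy, above the minimum at the reactant end of the path, with a reaction energy of 8.1 kcal/mol at ωB97X-D/def2-TZVP//B3LYP-D3(BJ)/def2-SVP in the gas phase, in electronic energy, between the minima at the two ends of the path. Going from B3LYP-D3(BJ)/def2-SVP to ωB97X-D/def2-TZVP//B3LYP-D3(BJ)/def2-SVP, in electronic energy in the gas phase, raises the barrier, counted from the minimum at the reactant end of the path, by 6.4 kcal/mol.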